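The question: which bonds change in `C[S@:3]([CH2:5][C:2](c1cccc(C#N)c1)=[CH2:6])=[O:4]>>C[S:3][O:4][CH2:6][C:2](c1cccc(C#N)c1)=[CH2:5]`, what does the transition state look like, and what does the step cost?

Start with the drawing. The sulfur S3 carries a methyl group, the oxygen O4 and the methylene carbon C5. C5 is joined to C2, and C2 bears an aryl ring with a cyano group in the meta position. C2 also has a double bond to the terminal methylene carbon C6.

The step drawn here, read from left to right, is a [2,3]-sigmatropic rearrangement of an allylic sulfoxide or selenoxide (the Mislow-Evans type).

Two drawn bonds decide the step: C6-O4 forms and C5-S3 breaks. In the drawing, C2-C5 rises to a double bond, while C6-C2 and S3-O4 each drop to a single bond. The reacting atoms S3, O4, C6, C2 and C5 make up a ring of five atoms at the transition state.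

By bond order is meant the Wiberg bond order in the IAO basis, by charge the IAO charge, at B3LYP-D3(BJ)/def2-SVP.

From the structures alone, the long, soft carbon-sulfur bond would be expected to stretch well beyond its equilibrium length at the transition state. The forecaster expected the new carbon-oxygen bond to be still long there. The forecaster reasoned that the oxygen would have to approach an alkene end that should still be largely intact. Counted as fractional change in bond order, the cleavage at C5 should be somewhat further along than the formation at C6. The forecaster reasoned that a sulfur-oxygen bond of the sulfoxide would be traded for a weaker oxygen-sulfur single bond. From that trade the forecaster guessed a figure for the barrier.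

Now the optimised saddle point, which has C6-O4 at 2.06 Å and C5-S3 at 2.45 Å at the transition state. On the new carbon-oxygen contact, the forecast of 2.05 Å for C6-O4 came out 0.01 Å too short, which counts as a hit. The forecast of 2.45 Å for C5-S3 came out exactly right, which counts as a hit. The two ends of the path supply the reference lengths, C5-S3 measuring 1.89 Å at the reactant end of the path and C6-O4 measuring 1.44 Å at the product end of the path.

How far has each bond come? The calculation has C6-O4 with a bond order of 0.37 at the transition state and C5-S3 with a bond order of 0.38. C6-O4 stands at 37% of its change in bond order, and C5-S3 stands at 53% of its change in bond order. The blind forecast that C5-S3 would be further along than C6-O4 at the transition state holds: at the transition state, C6-O4 is less advanced than C5-S3. On average the two forming and breaking bonds stand at 45% of their change in bond order at the transition state. The remaining three bonds appear as C2-C5 with a bond order of 1.41, C6-C2 with a bond order of 1.43 and S3-O4 with a bond order of 1.16.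

What happens to the sulfur-oxygen pair electronically? The reactant end has S3 with a charge of 1.03 e at the reactant end of the path and O4 with a charge of -0.86 e. At the saddle point the same pair has S3 with a charge of 0.68 e at the transition state and O4 with a charge of -0.69 e.

Where does this point lie between reactant and product? The transition state is central. The path runs in one stage, with a synchronicity of 0.82 at the transition state.

That leaves the energy of the step. The level is ωB97M-V/def2-TZVP//B3LYP-D3(BJ)/def2-SVP in the gas phase and the energies are given in enthalpy, unless something else is named; a barrier is counted from the reactant at its lowest located minimum. The climb comes out as a barrier in enthalpy above the reactant at its lowest located minimum at ωB97M-V/def2-TZVP//B3LYP-D3(BJ)/def2-SVP in the gas phase that comes to 23.2 kcal/mol. The blind forecast of 23.0 kcal/mol for the barrier in enthalpy above the reactant at its lowest located minimum at ωB97M-V/def2-TZVP//B3LYP-D3(BJ)/def2-SVP in the gas phase came out 0.2 kcal/mol too low, which counts as a hit. The step ends with a 0.9 kcal/mol reaction energy in enthalpy between the separate, relaxed molecules of the two sides at ωB97M-V/def2-TZVP//B3LYP-D3(BJ)/def2-SVP in the gas phase.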